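`N#C[c:6]1[cH:9][cH:4]o[cH:2]1.N#C[C:5]#[CH:7]`

C4-C7 and C2-C5 are the two bonds to be made in `N#C[c:6]1[cH:9][cH:4]o[cH:2]1.N#C[C:5]#[CH:7]>>N#C[C:6]1=[CH:9][C@@H:4]2O[C@H:2]1[C:5](C#N)=[CH:7]2`. The step drawn here, read from left to right, is a Diels-Alder reaction with an alkyne as the dienophile.

One reactant is a furan: a five-membered ring of one oxygen and the carbons C2, C6, C9 and C4, with a cyano group on C6 and a hydrogen on each of the other three carbons. The other reactant is an alkyne whose end C7 carries a hydrogen and whose end C5 carries a cyano group. The new bonds join the two ring carbons flanking the oxygen to the ends of the alkyne: C4 to the hydrogen-bearing C7, and C2 to the cyano-bearing C5. C2 then stands between two cyano-bearing carbons, C6 and C5. The product is a bicyclic ether, a six-membered carbon ring running C2, C6, C9, C4, C7, C5, with the oxygen bridging C2 and C4. Each of these two bridging carbons ends with four single bonds: to the oxygen, to a hydrogen and to two carbons. No link between two atoms is gone; what is gone are multiple bonds. C6-C2 drops to a single bond, and C4-C9 drops to a single bond. C9-C6 rises to a double bond, and the triple bond C7-C5 becomes a double bond.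

Only the level of the energy changes: the geometries are those of B3LYP-D3(BJ)/def2-SVP; the energies are electronic, in the gas phase; reaction energies are differences between the separate, relaxed molecules of the two sides. From B3LYP-D3(BJ)/def2-SVP to B3LYP-D3(BJ)/def2-TZVP this step's reaction energy goes from -13.7 kcal/mol to -10.1 kcal/mol; the shift is +3.6 kcal/mol. Within the class, over 121 counted steps, the shift has its median at +5.7 kcal/mol; +4.9 kcal/mol to +8.3 kcal/mol holds eight of ten; among those counted, this step lies under that span. For a further step in this class, the estimate of the reaction energy at B3LYP-D3(BJ)/def2-TZVP is the value at B3LYP-D3(BJ)/def2-SVP plus 5.7 kcal/mol, allowing 2.6 kcal/mol (how far the span above reaches from its median); the margin tells how well the one level can stand in for the other in this class, not how accurate either is. Applied to this step, the rule turns -13.7 kcal/mol into -8.0 kcal/mol (plus 5.7 kcal/mol); the calculation at B3LYP-D3(BJ)/def2-TZVP has -10.1 kcal/mol, a gap of 2.1 kcal/mol, inside the margin; a step beyond the span's end nearer the median can still lie inside the margin, which is the span's longer side.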